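In `CC(C)O[C@@H]1C[C@@H:8]2[CH:2]=[N:1][C@H:6]1[N:9]=[N:5]2>>CC(C)O[C@@H]1C[CH:8]=[CH:2][N:1]=[CH:6]1.[N:5]#[N:9]`, two bonds have to break, C8-N5 and N9-C6, and none is drawn as forming. C8 and C6 are the bridgeheads of the bicyclic reactant, and each carries one nitrogen of the N5-N9 bridge. A second bridge runs through C2 and N1, joined by a double bond; the third consists of a methylene carbon and the carbon that bears the isopropoxy group. The atoms N5 and N9 leave as dinitrogen, `N#N`. The six-membered ring that remains is `CC(C)O[C@H]1[CH:6]=[N:1][CH:2]=[CH:8]C1`: C8-C2 rises to a double bond, C6-N1 rises to a double bond, and N1-C2 drops to a single bond. The step drawn here, read from left to right, is a retro-Diels-Alder loss of dinitrogen from the bicyclic adduct of an azine and an alkene.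

The saddle point of this step and the minima on both sides were optimised at B3LYP-D3(BJ)/def2-SVP in the gas phase; the other levels are single points on those structures. How high does the saddle point lie above the bicyclic reactant? How much energy separates the reactant from the two products? And how far do these two numbers differ from one level to the next? Read every energy as electronic energy at B3LYP-D3(BJ)/def2-SVP in the gas phase unless the sentence names something else, and every barrier as measured from the reactant at its lowest located minimum. For the loss of dinitrogen from the bicyclic reactant, the calculation gives a barrier of 8.0 kcal/mol at B3LYP-D3(BJ)/def2-SVP in the gas phase, in electronic energy, above the reactant at its lowest located minimum. The complete step comes out with a reaction energy of -29.3 kcal/mol at B3LYP-D3(BJ)/def2-SVP in the gas phase, in electronic energy, between the separate, relaxed molecules of the two sides.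

One basis set then replaces another, and the functional of the optimisation stays. On the structures already in hand, this step has a barrier of 7.7 kcal/mol at B3LYP-D3(BJ)/6-31G(d)//B3LYP-D3(BJ)/def2-SVP in the gas phase, in electronic energy, above the reactant at its lowest located minimum. The two sides are separated by a reaction energy of -27.6 kcal/mol at B3LYP-D3(BJ)/6-31G(d)//B3LYP-D3(BJ)/def2-SVP in the gas phase, in electronic energy, between the separate, relaxed molecules of the two sides. Going from B3LYP-D3(BJ)/def2-SVP to B3LYP-D3(BJ)/6-31G(d)//B3LYP-D3(BJ)/def2-SVP, in electronic energy in the gas phase, moves the barrier, counted from the reactant at its lowest located minimum, by 0.3 kcal/mol, which counts as about the same.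

Another functional enters next, and the basis set stays. For the same saddle point, the step now has a barrier of 11.0 kcal/mol at M06-2X/6-31G(d)//B3LYP-D3(BJ)/def2-SVP in the gas phase, in electronic energy, above the reactant at its lowest located minimum. The two sides are separated by a reaction energy of -28.6 kcal/mol at M06-2X/6-31G(d)//B3LYP-D3(BJ)/def2-SVP in the gas phase, in electronic energy, between the separate, relaxed molecules of the two sides. Going from B3LYP-D3(BJ)/def2-SVP to M06-2X/6-31G(d)//B3LYP-D3(BJ)/def2-SVP, in electronic energy in the gas phase, raises the barrier, counted from the reactant at its lowest located minimum, by 3.0 kcal/mol.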